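`[BH3-:7][NH3+:1].COC(=O)C[N:8]=[C:3](C)C>>[BH2:7][NH2:1].COC(=O)C[NH:8][CH:3](C)C`

`[BH3-:7][NH3+:1].C[C:3](C)=[N:8]c1ccc(Br)cc1>>[BH2:7][NH2:1].C[CH:3](C)[NH:8]c1ccc(Br)cc1`

The pair shown is made of two reactions of a single class: from left to right as drawn, a transfer of two hydrogens from an amine borane to an imine each time.

The single change between the two structures is the group on N8: a (methoxycarbonyl)methyl group in the (methoxycarbonyl)methyl member, a 4-bromophenyl group in the 4-bromophenyl member. On the left-hand side of each reaction stand two molecules. One is the amine borane, in which B7 is bonded to N1, to H7 and to two further hydrogens, and N1 bears H1 and two further hydrogens. The other is the imine, with N8 double-bonded to C3 and two methyl groups on C3. The right-hand side also holds two molecules: one in which B7 and N1 are joined and each bears two hydrogens, and an amine in which N8 bears the former H1 and C3 bears the former H7. The right-hand side has the new bonds H1-N8 and H7-C3, while H1-N1 and B7-H7 are gone. C3-N8 drops to a single bond. On both sides of each reaction the varied group sits on N8, an atom whose bonds change, through a methylene carbon in one member and a ring carbon in the other. The ester function and the bromine lie further off.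

Two reaction energies within 1.0 kcal/mol of each other are too close to call; otherwise the more negative one is named as the lower; neither the kind of energy nor the medium changes: each number is an electronic reaction energy in the gas phase; for both members the reaction energy is taken between the separate, relaxed molecules of the two sides, right-hand side less left-hand side; the same structures, those optimised at B3LYP-D3(BJ)/def2-SVP, are used at both levels.

The (methoxycarbonyl)methyl member has a reaction energy of -27.8 kcal/mol at B3LYP/def2-SVP, the 4-bromophenyl member one of -28.8 kcal/mol: a difference of 1.0 kcal/mol, too close to call.

At B3LYP-D3(BJ)/def2-SVP the (methoxycarbonyl)methyl member shows a reaction energy of -27.9 kcal/mol, the 4-bromophenyl member one of -29.1 kcal/mol, so that the 4-bromophenyl member lies 1.2 kcal/mol lower.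

Run the 4-bromophenyl member's reaction forwards and the (methoxycarbonyl)methyl member's backwards, on paper: the energy of that exchange is the 4-bromophenyl member's reaction energy less the (methoxycarbonyl)methyl member's.

Between B3LYP/def2-SVP and B3LYP-D3(BJ)/def2-SVP the shifts in reaction energy are -0.1 kcal/mol for the (methoxycarbonyl)methyl member, -0.3 kcal/mol for the 4-bromophenyl member; that takes the difference from -1.0 kcal/mol to -1.2 kcal/mol: a change of 0.2 kcal/mol.

For this class the count runs over 151 pairs, which draw on 125 reactions: a pair's difference changes by a median of 0.2 kcal/mol, against 0.3 kcal/mol for a reaction energy alone, both as sizes; in eight pairs out of ten the change is 0.7 kcal/mol or less; 97 pairs can be ranked at B3LYP/def2-SVP, and at B3LYP-D3(BJ)/def2-SVP the ranking is unchanged in 89, reversed in none and lost, as too close, in 8; this pair was itself counted.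

For a pair of the class that was not counted, estimate the difference at B3LYP-D3(BJ)/def2-SVP by the one at B3LYP/def2-SVP; eight times out of ten the two lie within 0.7 kcal/mol; the ranking is kept in 89 of 97 ranked pairs; the 0.2 kcal/mol of a difference compares with 0.3 kcal/mol for a reaction energy on its own: larger, though not double; the accuracy of either level is not what these counts test.

This pair: a change of 0.2 kcal/mol in the difference, within the 0.7 kcal/mol that covers eight pairs in ten; the call is too close at B3LYP/def2-SVP; at B3LYP-D3(BJ)/def2-SVP the lower reaction energy belongs to the 4-bromophenyl member.

How often such an estimate holds was counted on some computed cases of the class; for further cases it may hold less often.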